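Describe how the bicyclic compound `O=[N+]([O-])[C@H]1C[C@H:6]2[CH:4]=[N:3][C@@H:5]1[N:7]=[N:8]2` comes apart along its reaction path.

At the reactant end of the path the compound is a closed bicycle. C5 and C6 are its bridgeheads, and three bridges of two atoms each join them. One bridge is N7 and N8, joined by a double bond; one is N3 and C4, also joined by a double bond; the third is a saturated pair of carbons, with the nitro group on the carbon bonded to C5 and a methylene bonded to C6. C5 carries N3, N7 and the nitro-bearing carbon, while C6 carries C4, N8 and the methylene carbon. Every ring of the bicycle has six atoms.

With labels, the reaction as drawn is `O=[N+]([O-])[C@H]1C[C@H:6]2[CH:4]=[N:3][C@@H:5]1[N:7]=[N:8]2>>O=[N+]([O-])[C@H]1C[CH:6]=[CH:4][N:3]=[CH:5]1.[N:8]#[N:7]`. As drawn, from left to right, this step is a retro-Diels-Alder loss of dinitrogen from the bicyclic adduct of an azine and an alkene.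

Two bonds break: C6-N8 and N7-C5. Each of them joins a nitrogen of the bridge to a bridgehead. What remains is `O=[N+]([O-])[C@@H]1[CH:5]=[N:3][CH:4]=[CH:6]C1`, a ring of six atoms, beside `[N:8]#[N:7]`. In that ring C6-C4 rises to a double bond, C5-N3 rises to a double bond, and N3-C4 drops to a single bond. N8-N7 rises to a triple bond.

The answer now goes along the path. What follows is electronic energy at B3LYP-D3(BJ)/def2-SVP in the gas phase wherever nothing else is named, with each barrier counted from the minimum at the reactant end of the path. By bond order is meant the Wiberg bond order in the IAO basis, by charge the IAO charge. The path runs in one stage.

Where does the transition state lie? The transition state lies at 26% of the stretch of the path in which the bonds change. The bonds to read are C6-N8 and N7-C5. 25% into the stretch of the path in which the bonds change, the electronic energy at B3LYP-D3(BJ)/def2-SVP in the gas phase stands at 7.1 kcal/mol above the minimum at the reactant end of the path; C6-N8 is 1.83 Å long (bond order 0.59), N7-C5 is 1.79 Å long (0.60). The calculation puts the climb at a 7.1 kcal/mol barrier in electronic energy above the minimum at the reactant end of the path at B3LYP-D3(BJ)/def2-SVP in the gas phase. Beside it stands a 10.8 kcal/mol barrier in electronic energy above the minimum at the reactant end of the path at ωB97M-V/def2-TZVP//B3LYP-D3(BJ)/def2-SVP in the gas phase.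

How far have the two breaking bonds come at the transition state? The two breaking bonds have made 38% of their change in bond order at the transition state, on average: by that measure (under 40% early, over 60% late) it is early; where it lies on the way, in per cent of the stretch, is another measure. Which of C6-N8 and N7-C5 has come further there? C6-N8 and N7-C5 are about equally far along at the transition state. Do the two change together or one after the other? Along the path C6-N8 and N7-C5 change together. Bond by bond, C6-N8 is half changed at 33% of the stretch of the path in which the bonds change, and N7-C5 is half changed at 35% of that stretch.

The atoms to look at next are C6 and N8, and N7 and C5. 97% into the stretch of the path in which the bonds change, the electronic energy at B3LYP-D3(BJ)/def2-SVP in the gas phase stands at 21.6 kcal/mol below the minimum at the reactant end of the path; C6-N8 is 2.56 Å long (bond order 0.05), N7-C5 is 2.45 Å long (0.06). At 97% of that stretch the path is not yet at its end: the energy there lies 12.2 kcal/mol above the minimum at the product end of the path. The step as drawn comes out at a -33.8 kcal/mol reaction energy in electronic energy between the minima at the two ends of the path at B3LYP-D3(BJ)/def2-SVP in the gas phase.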